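How far apart do two kinds of calculation put the barrier of this step, and what should I allow for on a next step of its kind?

Start with the groups in the drawing, `C[CH:7](OC[C:4](O)=[O:2])[OH:8]>>C[C:7](OC[CH:4](O)[OH:2])=[O:8]`: C7 carries a methyl group, a hydroxyl group made of O8 and H8, the hydrogen H7 and an ether oxygen, and that ether oxygen leads through a methylene group to C4, the carbon of a carboxylic acid group, which holds a hydroxyl group and its double bond to O2. A carbon-hydrogen bond forms, a hydrogen-oxygen bond forms, a carbon-hydrogen bond breaks, a hydrogen-oxygen bond breaks, a carbon-oxygen single bond becomes a double bond and a carbon-oxygen double bond becomes a single bond: this pattern the step shares with the other members of its class, steps that start from one molecule, all from two public data sets, all recomputed alike. Of a structure only the changing bonds, and which of them have an atom in common, decide on membership; 10 non-hydrogen atoms is the largest member's size.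

The reactant has a hemiacetal centre at C7 and the acid at C4, inside one molecule. C7-H7 breaks and O8-H8 breaks; H7 is taken up at C4, where C4-H7 forms, and H8 is taken up at O2, where O2-H8 forms. At the saddle point the reacting atoms C7, H7, C4, O2, H8 and O8 form a ring of six atoms. C7-O8 rises to a double bond and C4-O2 drops to a single bond. What is new in the product, `C[C:7](=[O:8])OC[CH:4](O)[OH:2]`, is an acetate ester at C7 and, at C4, a geminal diol carbon that bears the former H7.

Both barriers are electronic energies in the gas phase, counted from the minimum at the reactant end of the path, on geometries from B3LYP-D3(BJ)/def2-SVP. At B3LYP-D3(BJ)/def2-SVP this step's barrier is 46.6 kcal/mol, at ωB97M-V/def2-TZVP 50.6 kcal/mol: a move by +4.0 kcal/mol. Of its class 80 steps are computed alike: for them that move has a median of +3.2 kcal/mol, and eight of ten lie between +1.9 kcal/mol and +5.4 kcal/mol: this step lies inside that span. Take the barrier at B3LYP-D3(BJ)/def2-SVP of a next step computed alike and add the median of its class; the barrier at ωB97M-V/def2-TZVP should lie within 2.2 kcal/mol of that: in the class itself that held for eight of ten or more of the steps. This step's own two misses: 4.0 kcal/mol with nothing added, 0.8 kcal/mol with the median added (49.8 kcal/mol against 50.6 kcal/mol); the second is within the allowance. The 80 steps counted include this step.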